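`C=C=[C:9]=[C:1]=[C:8](C)[NH2:6]`

An amino group and a methyl group are carried by C8 in the reaction as drawn, `C=C=[C:9]=[C:1]=[C:8](C)[NH2:6]>>C=C=[C:9]1[C-:1]=[C:8](C)[NH2+:6]1`. In this step a carbon-nitrogen bond forms and a carbon-carbon double bond becomes a single bond; the steps of its class, steps that start from one molecule, taken from a public data set and computed anew, all share this pattern of bonds between the same elements. Of a structure only the changing bonds, and which of them have an atom in common, decide on membership; 10 non-hydrogen atoms is the largest member's size. The reactant, `C=C=[C:9]=[C:1]=[C:8](C)[NH2:6]`, is one open chain of five carbons joined by four consecutive double bonds, with a methylene group at one terminus and C8 at the other. Along the chain from C8 stand C1 and then C9. Each of these two carbons carries two double bonds, one to either neighbour, and neither bears a hydrogen or a substituent. The nitrogen N6 has two hydrogens and is attached to the chain through C8 alone, and the reactant is drawn with formal charges on none of its atoms. As drawn, N6 and C9 have C8 and C1 between them. In the step, N6-C9 forms, joining the amino nitrogen to the chain at C9, and C1-C9 drops to a single bond. New in the product, `C=C=[C:9]1[C-:1]=[C:8](C)[NH2+:6]1`, is a four-membered ring of N6, C9, C1 and C8. N6 now bears two hydrogens and a formal positive charge, and C1 bears a formal negative charge. C9 carries, outside the ring, a double bond to a carbon that is itself doubly bonded to the methylene end. In this class one molecule passes through the saddle point; level, geometries and harmonic frequencies: B3LYP-D3(BJ)/def2-SVP, gas phase; both barriers count from the minimum at the reactant end of the path. To the electronic barrier is added the change in zero-point energy, the energy that a molecule's vibrations keep even at absolute zero. In electronic energy the barrier is 68.4 kcal/mol, with zero-point energy 67.2 kcal/mol: this step's correction comes to -1.2 kcal/mol. -2.0 kcal/mol is the median correction over 77 of the class's steps, and -2.7 kcal/mol to -1.3 kcal/mol holds four in five of them; the step told here lies over that range. On a further step of the class take 2.0 kcal/mol off the electronic barrier and keep a margin of 0.7 kcal/mol: that held in at least four of five counted steps. What the median correction gives here, 66.4 kcal/mol, misses the computed 67.2 kcal/mol by 0.8 kcal/mol: outside the margin.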